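On seeing `[CH2:8]=[NH+:1][CH2-:5].C[C:4]#[C:9]c1ccccc1F>>C[C:4]1=[C:9](c2ccccc2F)[CH2:5][NH:1][CH2:8]1`, the forecaster reasoned that the unsubstituted ylide on the left should be very reactive. As drawn, from left to right, this step is a 1,3-dipolar cycloaddition of an azomethine ylide to an alkyne. Partner A is `[CH2:8]=[NH+:1][CH2-:5]`, which bears N1, C5 and C8, and partner B is `C[C:4]#[C:9]c1ccccc1F`, which bears C4 and C9.

Read the drawing with me before you go further. In partner A, N1 sits between C8 and C5. It carries the formal positive charge, C5 carries the formal negative one, and C8 is double-bonded to N1. In partner B, C4 bears a methyl group, C9 bears a phenyl ring with a fluorine beside the point of attachment, and a triple bond joins these two carbons. Two bonds must form, C8-C4 and C5-C9, while C8-N1 drops to a single bond, and the product is a five-membered ring that contains the nitrogen and keeps a double bond between C4 and C9.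

So where did the forecaster look for resistance? It reasoned that the alkyne would be the main obstacle, since both of its carbons carry a substituent. The forecaster thought that the fluorinated ring would pull electron density toward C9 and somewhat lower the empty orbital of the alkyne, which should help the filled orbital of the ylide to engage. The barrier was expected to come from that balance between a reactive ylide and a reluctant alkyne.

And the geometry? The forecaster expected an early transition state because the ylide should be so reactive and the orbitals should overlap well at long range. It expected both forming bonds to be long at that point, with the geometry close to the separated reactants. The forecaster thought that C4 would be more exposed and more electrophilic than C9. It reasoned that C9 should carry less of the empty-orbital amplitude. It therefore expected C8-C4 to be the shorter of the two contacts.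

Now open the calculation. At the saddle point the reacting atoms form a ring of five atoms, and you can recognise that point by a single imaginary frequency of 272i cm-1. Of the stretching of the two forming bonds in the imaginary mode, C8-C4 makes up 66%, and of the stretching of the two forming bonds in the imaginary mode, C5-C9 makes up 34%.

How far apart are the closing carbons? The optimised structure has C8-C4 at 2.41 Å at the transition state. The forecast of 2.25 Å for C8-C4 turned out 0.16 Å too short. Across the ring you find C5-C9 at 2.59 Å. The forecast of 2.40 Å for C5-C9 turned out 0.19 Å too short. For scale, the finished ring has C8-C4 at 1.52 Å at the product end of the path and C5-C9 at 1.52 Å.

Distance is one measure of progress, and electron sharing is another. The bond orders are of Wiberg's kind, in the IAO basis and the charges are IAO charges, at B3LYP-D3(BJ)/def2-SVP. The two new contacts show a C8-C4 bond order of 0.23 at the transition state and a C5-C9 bond order of 0.16. On average the two forming bonds stand at 20% of their change in bond order. Meanwhile the bonds of the starting framework show a C8-N1 bond order of 1.33, a C4-C9 bond order of 2.51 and an N1-C5 bond order of 1.40. As for the look of the transition state, the blind forecast that the transition state would be early holds: this is an early transition state. The calculation adds a synchronicity of 0.84 at the transition state. Along the path the bonds change in one stage.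

Does charge move between the partners? It does: partner A has given up 0.17 e of charge at the transition state, and partner B has taken up 0.17 e of charge at the transition state.

Now you are ready for the energies. Energies are given in electronic energy at ωB97M-V/def2-TZVP//B3LYP-D3(BJ)/def2-SVP in the gas phase and a barrier is counted from the separated molecules, unless something else is named. What does it cost to bend each partner into its shape at the saddle point? The electronic distortion energy of partner A at B3LYP-D3(BJ)/def2-SVP in the gas phase, 4.7 kcal/mol, is smaller than that of partner B, 7.3 kcal/mol. Against that cost stands an electronic interaction energy of -12.7 kcal/mol between the two distorted partners at the transition state at B3LYP-D3(BJ)/def2-SVP in the gas phase.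

What about the step as a whole? From one side of the arrow to the other, the calculation gives a reaction energy of -85.7 kcal/mol at ωB97M-V/def2-TZVP//B3LYP-D3(BJ)/def2-SVP in the gas phase, in electronic energy, between the separate, relaxed molecules of the two sides.

And how high is the climb? Measured from the complex, it comes out as a barrier of 9.1 kcal/mol at ωB97M-V/def2-TZVP//B3LYP-D3(BJ)/def2-SVP in the gas phase, in electronic energy, above the complex of the two partners. Measured from the separated molecules, the figure you want is a barrier of 1.7 kcal/mol at ωB97M-V/def2-TZVP//B3LYP-D3(BJ)/def2-SVP in the gas phase, in electronic energy, above the separated molecules. The blind forecast of 12.0 kcal/mol for the barrier in electronic energy above the separated molecules at ωB97M-V/def2-TZVP//B3LYP-D3(BJ)/def2-SVP in the gas phase turned out 10.3 kcal/mol too high.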